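What could the forecaster see, and what could it not? It had the drawn structures and the bonds that change; it had no number of the calculation. The reaction as drawn is `C1C2(C=CC(C=1)=O)O[C@H](c1cccc(-c3[c:9]([Cl:2])ccnc3)c1)CO2.[n-:4]1cccc1>>C1(C=CC2(C=C1)O[C@H](c1cccc(-c3[c:9](-[n:4]4cccc4)ccnc3)c1)CO2)=O.[Cl-:2]`. The drawing shows an attack by an anionic nucleophile at an aromatic carbon that bears a halogen. The drawing gives this much: C9 is a carbon of a six-membered ring that holds one nitrogen, and it bears Cl2, while N4 is the charged atom of the five-membered pyrrolide ring. C9-N4 forms and C9-Cl2 breaks, and chloride leaves.

What has to be known here? First, how high the barrier is, and then how long the two changing bonds are at the transition state. The forecaster reasoned that the ring nitrogen para to C9 could take up the incoming negative charge. It judged the pyrrolide a stabilised anion and only a moderate nucleophile. The forecaster expected the two partners to lie in an ion-dipole minimum held by contacts to acidic ring hydrogens. It reasoned that this binding would be partly given up to reach the attack geometry, and that the cost would count in the barrier.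

What of the lengths? The forecaster reasoned that a weak nucleophile needs substantial bond formation before chloride can depart. It expected C9-N4 to be well formed at the saddle point, and it expected C9-Cl2 to be clearly stretched there.

The measure is gas-phase electronic energy, from the two partners' complex. A neural network potential named OrbMol v2 yielded the energies and geometries. What does the barrier come to? The computation returns a barrier of 12.7 kcal/mol. The blind forecast of 17.0 kcal/mol for the barrier lay 4.3 kcal/mol too high. The barrier starts from a single arrangement and conformer of the partners, and a lower one may exist.

What separates the two sides of the step in energy? The step carries a reaction energy that comes to -34.0 kcal/mol from one end of the path to the other, the products staying together as one complex.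

Next comes the geometry of the saddle point, and first a word on the measure used for it. Charges and Wiberg bond orders are from GFN2-xTB. How far has the bond between C9 and N4 come? The transition state shows a bond order of 0.38 for C9-N4 at the saddle. A length has to be set beside that figure: the optimised structure shows C9-N4 of length 1.99 Å in the transition structure, against C9-N4 at 1.42 Å at the product end of the path. The blind guess of 1.82 Å for C9-N4 in the transition structure turned out 0.17 Å too short.

And the bond to chlorine, what has become of it? Its count at the saddle point is a bond order of 0.90 for C9-Cl2. Two lengths complete the question: the calculation places C9-Cl2 at 1.73 Å in the path's first minimum, and it has C9-Cl2 at 1.78 Å at the transition state. The forecast of 2.02 Å for C9-Cl2 proved 0.24 Å too long. The potential mimics ωB97M-V with def2-TZVPD. To agree with DFT on like steps, the energy of the saddle point was lowered by three tenths of a kcal/mol.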